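Question: what path does the reaction `C1CC1[NH2+:3][BH3-:7].N#CC[N:1]=[CH2:9]>>C1CC1[NH:3][BH2:7].N#CC[NH:1][CH3:9]` take from its reactant end to its product end?

Two bonds have to form, H3-N1 and H7-C9, and two have to break, H3-N3 and B7-H7. Both hydrogens that move start on the same molecule, `C1CC1[NH2+:3][BH3-:7]`: H3 stands on N3 and H7 on B7, and N3 and B7 are bonded to each other. The formal charges of that molecule stand on N3, positive, and on B7, negative. That molecule also bears a ring of three carbon atoms. The imine `N#CC[N:1]=[CH2:9]` brings N1 and C9, joined by a double bond; N1 also carries a methylene group with the cyano group on it. On the right of the arrow, the former H3 stands on N1 and the former H7 on C9 in `[CH3:9][NH:1]CC#N`, while N3 and B7 remain bonded in `BNC1CC1`, where both formal charges are gone. C9-N1 drops to a single bond.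

As drawn, from left to right, this step is a transfer of two hydrogens from an amine borane to an imine.

Each of H3 and H7 passes from one molecule to the other, H3 from N3 to N1 and H7 from B7 to C9. To follow them along the path, two conventions come in here. The level is B3LYP-D3(BJ)/def2-SVP in the gas phase, the energies are given in electronic energy and a barrier is counted from the complex of the two partners, unless something else is named. The bond orders are of Wiberg's kind, in the IAO basis. The path has a single stage.

Where on the path does the transition state lie? The transition state lies at 45% of the stretch of the path in which the bonds change. The atoms to look at there are H3 and H7, each with its old and its new partner. Once 45% of the stretch of the path in which the bonds change lies behind, the electronic energy at B3LYP-D3(BJ)/def2-SVP in the gas phase has come to 12.7 kcal/mol above the complex of the two partners; H3-N1 measures 1.50 Å (bond order 0.28), H7-C9 measures 1.38 Å (0.45), H3-N3 measures 1.14 Å (0.61), B7-H7 measures 1.39 Å (0.49).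

How high is the transition state? The calculation gives a barrier that comes to 12.7 kcal/mol above the complex of the two partners, in electronic energy at B3LYP-D3(BJ)/def2-SVP in the gas phase. Beside it stands a barrier that comes to 17.9 kcal/mol above the complex of the two partners, in electronic energy at ωB97M-V/def2-TZVP//B3LYP-D3(BJ)/def2-SVP in the gas phase.

How far have the bond changes come at that point? Judged by how far the bond changes have come at the transition state, 37% on average (under 40% early, over 60% late), the transition state is early; the per cent of the stretch says where it lies on the way, which is another measure.

Which have come further at the transition state, the bonds at H7 or those at H3? H7-C9 is further along than H3-N1 at the transition state, and at the transition state, H3-N3 is less advanced than B7-H7.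

And how do the two bonds of each pair stand against each other? At the transition state, B7-H7 and H7-C9 are about equally far along, and at the transition state, H3-N3 and H3-N1 are about equally far along.

Do H3-N1 and H3-N3 change together or one after the other? Along the path H3-N1 and H3-N3 change together. H3-N1 reaches half of its change at 53% of the stretch of the path in which the bonds change, and H3-N3 reaches half of its change at 53% of that stretch.

Then look again at H3 and H7, with N1 and C9 as their partners. Once 98% of the stretch of the path in which the bonds change lies behind, the electronic energy at B3LYP-D3(BJ)/def2-SVP in the gas phase has come to 17.9 kcal/mol below the complex of the two partners; H3-N1 measures 1.02 Å (bond order 0.87), H7-C9 measures 1.11 Å (0.88), H3-N3 measures 2.02 Å (0.04), B7-H7 measures 1.93 Å (0.06).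

The path goes on beyond the point at 98% of that stretch: the energy there is still 10.6 kcal/mol above the minimum at the product end of the path. Between the two ends lies a reaction energy of -28.5 kcal/mol between the minima at the two ends of the path, in electronic energy at B3LYP-D3(BJ)/def2-SVP in the gas phase.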